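The 4-fluorophenyl member: `Fc1ccc([C@@H:3]2[CH2:2][CH:6]=[N:1]2)cc1>>Fc1ccc(/[CH:3]=[N:1]/[CH:6]=[CH2:2])cc1`. The methyl member: `C[C@H:3]1[CH2:2][CH:6]=[N:1]1>>C/[CH:3]=[N:1]/[CH:6]=[CH2:2]`. Taken from left to right as drawn, each of the two reactions is a four-electron ring opening of a 1-azetine.

Both members share one reacting skeleton, with the same atom labels, so the bond changes only need telling once. Left-hand side of each: a four-membered ring running N1, C6, C2, C3 and back to N1, with a double bond between C6 and N1 and single bonds around the rest of the ring. Right-hand side of each: an open chain, with C3, N1, C6 and C2 in a row and the ring gone. C2-C3 breaks, and that is the one connection between atoms that is lost; nothing new gets joined. The other ring bonds survive as connections but swap character: N1-C3 rises to a double bond, C2-C6 rises to a double bond, and C6-N1 drops to a single bond. Note for later: the one changed group is the substituent on C3, a 4-fluorophenyl ring in the 4-fluorophenyl member and a methyl group in the methyl member. It sits directly on an atom whose bonds change, on both sides. On the left-hand side C3 is the ring carbon carrying both C2-C3 and N1-C3; on the right-hand side C3 is the chain end, double-bonded to N1.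

For both members the reaction energy is taken between the reactant and the product, each at its lowest located minimum, right-hand side less left-hand side; in the solvent model no structure is relaxed again: reactants and products stand as optimised in the gas phase; the level B3LYP-D3(BJ)/def2-SVP and electronic energy are common to the four reaction energies; lower means more negative or less positive, and a lower member is named only where the two differ by more than 1.0 kcal/mol. For the reaction energy in the gas phase the calculation returns -16.2 kcal/mol for the 4-fluorophenyl member and -10.9 kcal/mol for the methyl member; the difference comes to 5.3 kcal/mol, and the lower value belongs to the 4-fluorophenyl member. The 4-fluorophenyl member has a reaction energy of -15.7 kcal/mol in a conductor-like polarizable continuum model of toluene, the methyl member one of -10.6 kcal/mol; the difference comes to 5.1 kcal/mol, and the lower value belongs to the 4-fluorophenyl member. The difference, the methyl member's reaction energy less the 4-fluorophenyl member's, is itself a reaction energy: that of a formal exchange, the methyl member's reaction run forwards and the 4-fluorophenyl member's run backwards. The shifts from the gas phase to the conductor-like model of toluene are +0.5 kcal/mol (the 4-fluorophenyl member) and +0.3 kcal/mol (the methyl member): the difference goes from +5.3 kcal/mol to +5.1 kcal/mol, a change of 0.2 kcal/mol. In this class, where 313 pairs of 264 reactions are counted, the median sizes are 0.5 kcal/mol for the shift of a reaction energy and 0.2 kcal/mol for the change of a difference; in eight pairs out of ten the change stays at 0.5 kcal/mol or less; ranking is possible in the gas phase for 232 pairs: in the conductor-like model of toluene the ranking comes out the same in 225, opposite in none, too close to call in 7; the pairs counted for the class include this pair. Looking ahead to the next pair of this class, no correction is applied: the difference in the gas phase is taken over in the conductor-like model of toluene, and eight times out of ten that misses by 0.5 kcal/mol or less; the lower member stays the lower in 225 of 232 pairs that can be ranked; for a single reaction energy the median shift is 0.5 kcal/mol: at least twice a difference's 0.2 kcal/mol; what is measured is the change of medium, not the error of the continuum model. For this pair the rule is off by 0.2 kcal/mol, a miss within the 0.5 kcal/mol that covers eight pairs in ten; the 4-fluorophenyl member stays the lower member, in the gas phase and in the conductor-like model of toluene.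

How often such an estimate holds was counted on some computed cases of the class; for further cases it may hold less often.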